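The rings of molecule A, `CC1(CCC(C)(c2[cH:2][c:8]([c:7](C)cc21)-[n:5]1[c:1]2c(cc(cc2)C(=O)O)n[c:4]1[CH3:6])C)C`, form a pair of fused systems: a five-membered ring holding N5 and a further nitrogen, fused to a benzene ring with a carboxylic acid group, and a second benzene ring fused to a six-membered all-carbon ring whose benzylic carbons each bear a pair of methyl groups, with N5-C8 tying the systems together. The rings of molecule B, `c1c[c:13]([c:12]([c:10](c1)[CH3:16])-[c:11]1[c:14]2nc(C)cc(n2n[cH:9]1)NCc1ncccc1)C`, follow a related plan: a five-membered ring fused to a six-membered ring, sharing a nitrogen at the fusion, with a methyl group and an amine arm ending in a pyridine ring on the six-membered ring, and a benzene ring hung from C11 by C12-C11.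

The neural network potential OrbMol v2 supplied energies and structures.

At the moving part the molecules are alike: each axis ties a five-membered ring to a benzene ring.

The step, each time, is a biaryl-type turn through the plane.

They part at the axis itself, which runs from nitrogen to carbon in molecule A and from carbon to carbon in molecule B. Of the four atoms beside the axis of molecule A, C1 belongs to a fused ring, C4 bears a methyl group, C2 bears a hydrogen and C7 bears a methyl group. Of the four atoms beside the axis of molecule B, C13 bears a methyl group, C10 bears a methyl group, C9 bears a hydrogen and C14 belongs to a fused ring. Set side by side, the methyl groups of molecule A sit on opposite rings, and those of molecule B share a ring.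

Now follow the turn in molecule A. At the transition state C4 of molecule A faces C2 and C1 faces C7. On the edge where C4 of molecule A faces C2, the closest contact at the transition state is H6···H2 at 1.88 Å. The twist of one ring against the other of molecule A moves from about 80° through 8° at the saddle point to about 80°.

The potential approximates ωB97M-V/def2-TZVPD.

Molecule B takes the same kind of path. In the flat form of molecule B C10 lines up with C9, and C13 with C14. Where C10 of molecule B passes C9, the nearest approach is H16···H9 at 1.90 Å. The twist about C12-C11 of molecule B is about 65° in the form it leaves, 3° at the saddle and about 65° in the form it reaches.

Each molecule has a single located transition state here, and others may exist.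

That leaves the energies, taken for the same kind of turn in both ring systems.

Gas-phase electronic energy is meant, counted from the starting minimum.

The turn costs a barrier of 29.6 kcal/mol for molecule A and a 17.7 kcal/mol barrier for molecule B.

A single starting conformer stands behind each barrier.

Start and end of each turn carry the same drawing. The end minus the start of molecule A is 0.0 kcal/mol, too little to call one the lower.

Molecule B passes over a barrier 11.9 kcal/mol lower than that of molecule A.

The end of molecule B lies at 0.0 kcal/mol against the start, which counts as level.

These molecules differ in more than the groups beside the axis.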